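Start with what is drawn. In `C[C:6](C)([CH3:5])[N+:2](C)(C)[O-:4]` the nitrogen N2 carries a formal positive charge, two methyl groups and the oxide oxygen O4, which carries the formal negative charge. N2 is bonded to C6, a carbon with four carbon or nitrogen neighbours and no hydrogen. One of the three methyl groups on C6 holds C5 and the hydrogen H5.

What must change? H5-O4 forms, H5-C5 breaks and C6-N2 breaks, while C5-C6 rises to a double bond. The products are the alkene `C=C(C)C` and the hydroxylamine `CN(C)O`.

How high would the barrier be, judged from the structures alone? The forecaster reasoned that the oxide oxygen would take the hydrogen through a cyclic arrangement of the reacting atoms, with no intermediate on the way. It reasoned that the methyl groups on C6 and on N2 would press on each other in the reactant, and that stretching the bond between these atoms should relieve this. The forecaster thought that the two methyl groups on the new double bond would stabilise the saddle point as well. A middling barrier was expected.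

And the reaction energy? The forecaster argued that a strong bond from oxygen to hydrogen and a new pi bond would be gained at the price of a weak bond from nitrogen to carbon and one from carbon to hydrogen. It expected the step to release energy.

Before any value, the convention: energies are given in electronic energy at ωB97M-V/def2-TZVP//B3LYP-D3(BJ)/def2-SVP in the gas phase, unless something else is named, and a barrier is counted from the reactant at its lowest located minimum.

For the climb from the amine oxide to the saddle point, the calculation finds a 27.1 kcal/mol barrier in electronic energy above the reactant at its lowest located minimum at ωB97M-V/def2-TZVP//B3LYP-D3(BJ)/def2-SVP in the gas phase. The blind forecast of 26.0 kcal/mol for the barrier in electronic energy above the reactant at its lowest located minimum at ωB97M-V/def2-TZVP//B3LYP-D3(BJ)/def2-SVP in the gas phase lies 1.1 kcal/mol under the calculated value and counts as a hit.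

Now the balance between the two sides. The blind forecast of -12.0 kcal/mol for the reaction energy in electronic energy between the separate, relaxed molecules of the two sides at ωB97M-V/def2-TZVP//B3LYP-D3(BJ)/def2-SVP in the gas phase lies 16.5 kcal/mol under the calculated value.

Where does the count begin? Taken from the other starting point, the result is a 27.1 kcal/mol barrier in electronic energy above the minimum at the reactant end of the path at ωB97M-V/def2-TZVP//B3LYP-D3(BJ)/def2-SVP in the gas phase.

What do other levels give for the same geometries? With the saddle point and the minima on both sides kept as optimised at B3LYP-D3(BJ)/def2-SVP, the barrier in electronic energy above the reactant at its lowest located minimum in the gas phase comes to 16.8 kcal/mol at B3LYP-D3(BJ)/def2-SVP, 18.9 kcal/mol at PBE0-D3(BJ)/def2-SVP, 22.1 kcal/mol at ωB97X-D/def2-SVP and 27.1 kcal/mol at ωB97M-V/def2-TZVP. Against the level of the geometry itself, going from B3LYP-D3(BJ)/def2-SVP to PBE0-D3(BJ)/def2-SVP//B3LYP-D3(BJ)/def2-SVP, in electronic energy in the gas phase, raises the barrier, counted from the reactant at its lowest located minimum, by 2.1 kcal/mol. Likewise, going from B3LYP-D3(BJ)/def2-SVP to ωB97X-D/def2-SVP//B3LYP-D3(BJ)/def2-SVP, in electronic energy in the gas phase, raises the barrier, counted from the reactant at its lowest located minimum, by 5.3 kcal/mol.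

What does a surrounding medium do? Going from the gas phase to a conductor-like polarizable continuum model of toluene at B3LYP-D3(BJ)/def2-SVP, in electronic energy, raises the barrier, counted from the reactant at its lowest located minimum, by 2.3 kcal/mol. For the second medium, going from the gas phase to a conductor-like polarizable continuum model of acetonitrile at B3LYP-D3(BJ)/def2-SVP, in electronic energy, raises the barrier, counted from the reactant at its lowest located minimum, by 4.3 kcal/mol.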